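At the reactant end of the path, every bond is still as drawn on the left of this scheme: `C[N:2]=[N+:4]=[N-:3].COC(=O)[C:1]#[C:8]C(F)(F)F>>COC(=O)[c:1]1[n:2](C)[n:4][n:3][c:8]1C(F)(F)F`. As drawn, from left to right, this step is a 1,3-dipolar cycloaddition of an azide to an alkyne. Take the left side one molecule at a time. The azide is methyl azide, a chain of three nitrogens with a methyl group on one end. N2 is the nitrogen that carries the methyl group, N4 is the middle nitrogen with the formal plus charge, and N3 is the bare end nitrogen with the formal minus charge. N3 carries no other group at all. The second molecule is an alkyne with a carbon-carbon triple bond, C1-C8, and a group on each end. C1 carries a methyl ester, joined through its carbonyl carbon. C8 carries a trifluoromethyl group. Neither alkyne carbon has a hydrogen on it. Each molecule therefore has two different ends, and the scheme shows which end meets which.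

Now the right side. The product contains one five-membered ring of three nitrogens and two carbons. Two new bonds close it: N2-C1 forms between the methyl-bearing nitrogen and the ester-bearing carbon, and N3-C8 forms between the bare end nitrogen and the trifluoromethyl-bearing carbon. Going round the ring, C1 is joined to N2, N2 to N4, N4 to N3, N3 to C8, and C8 to C1. All three groups stay on the atoms that carried them: the methyl group on N2, the ester on C1, the trifluoromethyl group on C8. In the product the methyl group and the ester therefore stand on neighbouring ring atoms, and the ester and the trifluoromethyl group do as well. No atom leaves, and every atom of the two molecules turns up in the product. Three bonds present from the start also change. C1-C8 is a triple bond on the left and a ring bond on the right. N2-N4 is a double bond on the left and a ring bond on the right. N4-N3 is drawn as a double bond between charged nitrogens on the left and is a ring bond on the right. The drawn product has no formal charges.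

A bond's progress is the share made of its change in Wiberg bond order from end to end of the path; the energies, electronic, in the gas phase, at B3LYP-D3(BJ)/def2-SVP, count from the complex of the two partners. This step's barrier is 15.2 kcal/mol and its reaction energy -77.3 kcal/mol. At the saddle point N2-C1 measures 2.18 Å (bond order 0.27) and N3-C8 measures 2.17 Å (bond order 0.29). On the mean the two forming bonds have come 21% of their way at the saddle point; the 145 steps of its class computed alike show a median of 22%, eight of ten between 21% and 24%: this step lies at the lower edge of that span, within a point of its end. Halved at the median of their reaction energies, -66.6 kcal/mol, these steps show a median of 21% at the saddle points of the more downhill half and of 22% in the other half: within a point of each other: in this class the two halves do not part; this step is of the more downhill half. Three classes, computed alike and ordered by their median reaction energies, each with that median and, behind it, the median of how far the bonds have come at its saddle points: this step's own class, 145 steps: -66.6 kcal/mol, 22%; 53 steps of the kind a [2+2] cycloaddition of a ketene with an alkene to a cyclobutanone: -28.4 kcal/mol, 41%; 45 steps of the kind a loss of dihydrogen from a cyclohexa-1,4-diene to an arene: -3.4 kcal/mol, 47%. A next step of this step's class has 2 points to allow for around the class's median: eight of ten or more of its steps keep within that.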